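The bonds that form and break belong to one step between an aryl cyclopropyl ketone and an iridium hydride: `c1cncc(COc2ccc([C:2](C3CC3)=[O:4])cc2)c1.[IrH+:3]<-1<-2<-3<-4<-5([O:5]CC[NH:6]5C)<-[cH]5[cH]4[cH]1[cH-]2[cH]53>>c1cncc(COc2ccc([C@H:2](C3CC3)[OH:4])cc2)c1.[Ir+:3]<-1<-2<-3<-45(<-[cH]6[cH-]1[cH]4[cH]2[cH]36)[N:6](CC[O:5]5)C`. By the drawing, C2-H3 and O4-H6 form, and Ir3-H3 and N6-H6 break. The change drawn is a transfer of two hydrogens, one from iridium and one from nitrogen, to a carbonyl group. The ligands on Ir3 at the start include cyclopentadienyl and an amino alkoxide. An ethylene bridge joins O5 to N6 in that chelate, N6 carries a methyl group and H6, and Ir3 also holds H3. The ketone carbon C2 bears O4, a cyclopropyl ring and a benzene ring, whose para ether oxygen leads through a methylene group to a pyridine ring. The whole is neutral, as the charges drawn on the metal and on its ring cancel. The two drawn molecules form a single complex at the start and at the end. A neural network potential named OrbMol v2 supplied both energies and geometries. The aromatic ring on C2 points away from the ring ligand of Ir3, and the opposite arrangement was not computed.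

The forecaster saw the structures, the type of step, the method and a remark on the start, but no number. The forecaster pictured a concerted outer-sphere transfer in which the ketone never touched the metal, with the hydride passing to C2 as the acidic hydrogen on N6 went to O4 around a ring of atoms. It took the start for a hydrogen-bonded pair already stabilised as a minimum, from which the charge separation at the saddle point would get no outside help. It judged the ketone a poor hydride acceptor, as the ether oxygen and the cyclopropyl group both fed electron density into the carbonyl and conjugation with the aromatic ring was lost as C2 pyramidalised. Against that it set the anionic alkoxide O5, which pushed electrons to the metal and strengthened hydride donation, and it read the barrier as moderate. The product, it reasoned, was an electron-poor metal centre relieved by donation from nitrogen and oxygen, plus an alcohol that could stay hydrogen-bonded to N6 or O5, and that pointed to a mildly uphill step. An uphill step, in its view, called for a saddle point somewhat late in hydride transfer, with only a modest stretch of Ir3-H3.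

The path runs from the first minimum through the transition state to the second minimum. At the saddle point the hydride lies nearer to carbon than to the metal but still bridges both, and the proton is on the move. At the saddle point C2-H3 is 1.21 Å, in the second minimum 1.10 Å. The guess of 1.50 Å for C2-H3 at the saddle point proved 0.29 Å too long. In the first minimum Ir3-H3 is 1.59 Å, at the transition state 1.97 Å. On Ir3-H3 at the saddle the forecaster named 1.73 Å, which is 0.24 Å too short. At the transition state the angle Ir3-H3-C2 comes to 152°. N6-H6 is 1.02 Å in the first minimum and 1.16 Å at the saddle. No length is given for O4-H6 in the transition structure, where the method is less sure. O4-H6 is 0.97 Å in the second minimum. At the transition state O4-C2 measures 1.33 Å; it is 1.22 Å in the first minimum and 1.42 Å in the second minimum. Ir3-N6 comes to 2.09 Å in the transition state, against 2.14 Å in the first minimum and 1.92 Å in the second minimum. In the first minimum Ir3-O5 is 2.05 Å, at the transition state 1.98 Å, in the second minimum 1.97 Å. Along this path C2 ends with the former H3, O4, the cyclopropyl ring and the benzene ring on it, O4 ends as a hydroxyl group carrying the former H6, and Ir3 keeps N6, O5 and the ring ligand.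

OrbMol v2 approximates ωB97M-V/def2-TZVPD, and a small network taught at that level on like steps corrected the electronic energies. Electronic energies hold no zero-point energy, and a hydrogen moves in this step. Gas-phase electronic energy is meant, counted from the starting form. The forward step carries a 25.8 kcal/mol barrier. The barrier counts from one conformer and arrangement of the partners, and a lower one may exist. The forecast of 11.0 kcal/mol for the barrier proved 14.8 kcal/mol too low. Counted from the start, the final form is 8.6 kcal/mol higher. That leaves 17.2 kcal/mol for the reverse step. For the end minus the start the guess was 4.0 kcal/mol, 4.6 kcal/mol too low. The earlier and later steps of the cycle were left out.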